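`COC(=O)[C:9]#[N+:5][N-:8]C.CCO[C:7](C)=[CH2:2]`

Take nothing on trust, not even the drawing. Five atoms make up the ring in which the bonds change: C9, N5 and N8 from one partner, C2 and C7 from the other. The reaction as drawn is `COC(=O)[C:9]#[N+:5][N-:8]C.CCO[C:7](C)=[CH2:2]>>CCO[C@:7]1(C)[N:8](C)[N:5]=[C:9](C(=O)OC)[CH2:2]1`. The step drawn here, read from left to right, is a 1,3-dipolar cycloaddition of a nitrile imine to an alkene.

Read the atoms off one at a time. In `COC(=O)[C:9]#[N+:5][N-:8]C`, C9 carries the ester group and is triple-bonded to N5, which bears a formal positive charge; N8 bears a formal negative charge and a methyl group. In `CCO[C:7](C)=[CH2:2]`, C7 carries an ethoxy group and a methyl group and is double-bonded to the methylene end C2. In `CCO[C@:7]1(C)[N:8](C)[N:5]=[C:9](C(=O)OC)[CH2:2]1`, the ring runs C7, N8, N5, C9, C2, and the formal charges are gone. Two bonds form, C9-C2 and N8-C7. C2-C7 drops to a single bond. C9-N5 is drawn triple on the left and double on the right, and N8-N5 is drawn single on both sides. A drawing of two new bonds leaves their timing open, and the height of the climb as well.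

Terms must be fixed before any number is trusted: the setting, unless another is named: electronic energy, B3LYP-D3(BJ)/def2-SVP, the gas phase, with a barrier measured from the complex of the two partners. The bond orders are of Wiberg's kind, in the IAO basis.

Look at C9 and C2, and at N8 and C7: how far apart are they? The point at 1% of the stretch of the path in which the bonds change has an electronic energy at B3LYP-D3(BJ)/def2-SVP in the gas phase of 10.8 kcal/mol above the complex of the two partners, with 2.58 Å for C9-C2 (bond order 0.08), 2.97 Å for N8-C7 (0.03).

Where on this stretch does the saddle point lie? The transition state lies at 15% of the stretch of the path in which the bonds change. And how far have the bond changes come there? Judged by how far the bond changes have come at the transition state, 15% on average (under 40% early, over 60% late), the transition state is early; the per cent of the stretch says where it lies on the way, which is another measure. Which of C9-C2 and N8-C7 has got further there? At the transition state, N8-C7 is less advanced than C9-C2. How high is that saddle point? The calculation gives a barrier of 12.4 kcal/mol at B3LYP-D3(BJ)/def2-SVP in the gas phase, in electronic energy, above the complex of the two partners, and beside it stands a barrier of 15.0 kcal/mol at ωB97M-V/def2-TZVP//B3LYP-D3(BJ)/def2-SVP in the gas phase, in electronic energy, above the complex of the two partners.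

Do the two bonds change together or one after the other? Along the path N8-C7 lags behind C9-C2. Can that lag be pinned down? C9-C2 reaches half of its change at 27% of the stretch of the path in which the bonds change, while N8-C7 reaches half of its change at 68% of that stretch. The path runs in one stage.

What do C9-C2 and N8-C7 look like near the close of the stretch? The point at 98% of the stretch of the path in which the bonds change has an electronic energy at B3LYP-D3(BJ)/def2-SVP in the gas phase of 41.4 kcal/mol below the complex of the two partners, with 1.50 Å for C9-C2 (bond order 1.00), 1.65 Å for N8-C7 (0.82). The path goes on beyond the point at 98% of that stretch: the energy there is still 14.7 kcal/mol above the minimum at the product end of the path. The step comes with a reaction energy of -56.1 kcal/mol at B3LYP-D3(BJ)/def2-SVP in the gas phase, in electronic energy, between the minima at the two ends of the path.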